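How evenly do the two ring bonds to carbon give way at the transition state?

The step as drawn: `CC(C)C[C@@:7]1([N:9](C)C)[N:6]=[N:1]1>>CC(C)C[C:7][N:9](C)C.[N:6]#[N:1]`. As drawn, from left to right, this step is a loss of dinitrogen from a diazirine to a carbene.

Reading the left side: the reactant holds a three-membered ring with a nitrogen-nitrogen double bond in it. C7 is the ring carbon. It also carries an isobutyl group and, through N9, a dimethylamino group. Each ring nitrogen is bonded to C7 and to the other nitrogen, and neither carries a substituent. The drawing shows no difference between C7-N6 and C7-N1.

Across the arrow, C7-N6 breaks, C7-N1 breaks, and N6-N1 rises to a triple bond. No new bond is drawn. C7 is left with two neighbours, N9 and the methylene carbon of the isobutyl group. C7-N9 is drawn single on both sides.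

Things to check: do the two ring bonds to C7 stretch by equal amounts? How much triple-bond character does N6-N1 have at the saddle point? Does C7-N9 take any part? What happens to the charge on C7? How high is the climb, and where does the step end?

Geometry comes first. The optimised ring has C7-N6 measuring 1.49 Å at the reactant end of the path and C7-N1 measuring 1.47 Å. The saddle point has C7-N6 at 1.97 Å and C7-N1 at 1.67 Å at the transition state, along with a single imaginary frequency of 548i cm-1. Which bond carries the motion in that mode? Of the stretching of the two breaking bonds in the imaginary mode, C7-N6 makes up 63%.

Bond orders next. The charges are IAO charges and the bond orders are of Wiberg's kind, in the IAO basis, at B3LYP-D3(BJ)/def2-SVP. The two breaking bonds in the saddle-point structure stand at a bond order of 0.53 for C7-N6 at the transition state and a bond order of 0.74 for C7-N1. As progress, C7-N6 stands at 42% of its change in bond order, and C7-N1 stands at 21% of its change in bond order. C7-N6 is further along than C7-N1 at the transition state, with a synchronicity of 0.67 at the transition state.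

Where does that put the saddle point on the path? The two breaking bonds have made 32% of their change in bond order on average at the transition state, and this is an early transition state. Along the path the bonds change in one stage.

Now the remaining two bonds on my question list: the same structure carries a bond order of 2.25 for N6-N1 at the transition state and a bond order of 1.33 for C7-N9. For the charge question, C7 carries a charge of 0.23 e on C7 at the reactant end of the path and then a charge of 0.07 e on C7 at the transition state.

Energies last. Energies are given in electronic energy at B3LYP-D3(BJ)/def2-TZVP//B3LYP-D3(BJ)/def2-SVP in the gas phase, unless something else is named, and a barrier is counted from the minimum at the reactant end of the path. The climb to the saddle point comes out as a barrier of 13.5 kcal/mol in electronic energy above the minimum at the reactant end of the path at B3LYP-D3(BJ)/def2-TZVP//B3LYP-D3(BJ)/def2-SVP in the gas phase. For the end of the step, the calculation gives a -24.4 kcal/mol reaction energy in electronic energy between the minima at the two ends of the path at B3LYP-D3(BJ)/def2-TZVP//B3LYP-D3(BJ)/def2-SVP in the gas phase.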